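Student: In `C[C:6]1=[C:1]([CH:8]=[O:4])[N:9]1[C:3]#N>>C[C:6]1=[N:9][C:1]/1=[CH:8]\[O:4][C:3]#N`, how does the cyano group get from the ring nitrogen to the aldehyde oxygen, and how high is the climb?

Tutor: Start with what the drawing of `C[C:6]1=[C:1]([CH:8]=[O:4])[N:9]1[C:3]#N` tells you. The ring has three members: C6, C1 and N9. C6 carries a methyl group. C1 carries the formyl group, made of C8 and O4. N9 carries the cyano group through its carbon, C3. In `C[C:6]1=[N:9][C:1]/1=[CH:8]\[O:4][C:3]#N` the cyano group hangs on O4. So N9-C3 breaks and O4-C3 forms. The other four changes are shifts of double bonds. C6-N9 rises to a double bond, and C6-C1 drops to a single bond. C1-C8 rises to a double bond, and C8-O4 drops to a single bond. The three-membered ring is kept, and C1 now has its double bond outside the ring.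

A forecaster who saw only the structures reasoned as follows. The forecaster judged the reactant ring to be badly destabilized and eager to rearrange. It thought that the cyano group makes the bond from N9 to C3 weak and polarized, but it was mistaken about the weakness: such a cyanamide bond is short and strong. The forecaster expected the loosening of that bond to dominate the path, and it expected O4 to capture C3 only beyond the transition state. The cleavage should therefore run ahead, so that the changes would fall into two stages. The forecaster reasoned that the product would relieve what destabilizes the ring, so the step should be strongly downhill. From that it expected an early transition state, one that would look like the reactant with a merely stretched bond to the cyano carbon. The supposedly weak bond and a large driving force should, in the forecaster's view, mean a moderate barrier.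

Now walk along the computed path. Two conventions come in here. For energies, unless something else is named, an energy here is an electronic energy at B3LYP-D3(BJ)/def2-SVP in the gas phase, and a barrier is counted from the minimum at the reactant end of the path. For the bonding, the bond orders are of Wiberg's kind, in the IAO basis and the charges are IAO charges.

Look at C3 near the top of the profile, where it sits between its two partners: 49% into the stretch of the path in which the bonds change, the electronic energy at B3LYP-D3(BJ)/def2-SVP in the gas phase stands at 53.4 kcal/mol above the minimum at the reactant end of the path; O4-C3 is 1.57 Å long (bond order 0.69), N9-C3 is 1.61 Å long (0.72). Where is the saddle point itself? In the calculation, the transition state lies at 51% of the stretch of the path in which the bonds change. On its position, the blind forecast that the transition state would be early does not hold: judged by how far the bond changes have come, the transition state is central.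

What about the sequence of the two bonds to C3? The calculation finds that O4-C3 reaches half of its change at 44% of the stretch of the path in which the bonds change, and N9-C3 reaches half of its change at 57% of that stretch. The blind forecast that N9-C3 would change before O4-C3 along the path has the numbers leaning against it: they put O4-C3 ahead, though not by enough on every measure for a firm call. Regarding the shape of the path, the forecast that the path would run in two stages does not hold: the path runs in one stage.

How high is the top? The path's own profile has a barrier of 53.5 kcal/mol in electronic energy above the minimum at the reactant end of the path at B3LYP-D3(BJ)/def2-SVP in the gas phase. A single-point energy on the same geometries yields a barrier of 57.4 kcal/mol in electronic energy above the minimum at the reactant end of the path at ωB97M-V/def2-TZVP//B3LYP-D3(BJ)/def2-SVP in the gas phase. For the height, the blind forecast of 17.0 kcal/mol for the barrier in electronic energy above the minimum at the reactant end of the path at B3LYP-D3(BJ)/def2-SVP in the gas phase lies 36.5 kcal/mol under the calculated value.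

Finally go to the product end and check where C3 stands relative to O4 and N9: 97% into the stretch of the path in which the bonds change, the electronic energy at B3LYP-D3(BJ)/def2-SVP in the gas phase stands at 29.2 kcal/mol above the minimum at the reactant end of the path; O4-C3 is 1.31 Å long (bond order 1.12), N9-C3 is 2.19 Å long (0.10).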